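Faced with `O=S(=O)(c1ccccc1)[N:5]=[N+:8]=[N-:7].CC(=O)O[CH:2]=[CH2:6]>>CC(=O)O[C@@H:2]1[N:5](S(=O)(=O)c2ccccc2)[N:8]=[N:7][CH2:6]1`, a forecaster would ask first how the two molecules should match electronically.

The step drawn here, read from left to right, is a 1,3-dipolar cycloaddition of an azide to an alkene.

What do the drawings fix? Partner A is `[N-:7]=[N+:8]=[N:5]S(=O)(=O)c1ccccc1`, which bears N5, N7 and N8, and partner B is `[CH2:6]=[CH:2]OC(C)=O`, which bears C2 and C6. In partner A the nitrogens form a chain, with N5 on the sulfur of the benzenesulfonyl group, N8 in the middle with its formal plus charge, and N7 at the free end with its formal minus charge. In partner B a double bond joins C2, which carries the acetoxy group, to the bare methylene end C6. Two bonds form, N5-C2 and N7-C6. C2-C6 drops to a single bond, and N5-N8 drops to a single bond. The product ring holds N5, N8, N7, C6 and C2 in that order, with a double bond between N8 and N7.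

Which new bond should run ahead? The forecaster reasoned that the sulfonyl group should withdraw strongly from the azide and lower its empty orbital. It reasoned that the ester oxygen of partner B should donate into the double bond, which should make C6 the nucleophilic end. The forecaster expected N7-C6 to be much further advanced than N5-C2 at the transition state. The forecaster pictured N5-C2 as considerably longer than N7-C6.

How high should the climb be, and where should its top lie? The forecaster argued that good matching should bring the barrier below that of an unactivated azide with a simple alkene. It reasoned that a strongly exothermic step should have its transition state early on the path. Both forming bonds were expected to be still long there.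

What lies between the two sides? The saddle point carries a single imaginary frequency of 356i cm-1, and the path runs in one stage.

How long is N5-C2 at that point? The optimised structure has N5-C2 measuring 2.23 Å at the transition state, and the forecast of 2.40 Å for N5-C2 was 0.17 Å too long.

And the other forming bond? The calculation arrives at N7-C6 measuring 2.02 Å; the forecast of 2.10 Å for N7-C6 was 0.08 Å too long, which counts as a hit. Along the reaction coordinate, N5-C2 makes up 30% of the stretching of the two forming bonds in the imaginary mode, and N7-C6 makes up 70% of the stretching of the two forming bonds in the imaginary mode. In the finished ring the two bonds stand at N5-C2 measuring 1.45 Å at the product end of the path and N7-C6 measuring 1.48 Å.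

Next comes the state of the bonds at the saddle point. Charges are IAO charges and bond orders are Wiberg bond orders in the IAO basis, at B3LYP-D3(BJ)/def2-SVP. The new bonds show a bond order of 0.27 for N5-C2 at the transition state and a bond order of 0.45 for N7-C6. Among the bonds already present in the two molecules, the same structure shows a bond order of 1.37 for N5-N8, a bond order of 1.46 for C2-C6 and a bond order of 2.06 for N7-N8. Counted as change, N5-C2 has made 27% of its change in bond order, and N7-C6 has made 45% of its change in bond order. The two forming bonds have made 36% of their change in bond order on average, and the blind forecast that the transition state would be early holds: the saddle point is early.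

What remains is the energy, and barriers are counted from the separated molecules; unless something else is named they are given in electronic energy, in the gas phase, at ωB97M-V/def2-TZVP//B3LYP-D3(BJ)/def2-SVP. Between the two ends of the step lies a reaction energy of -31.7 kcal/mol in electronic energy between the separate, relaxed molecules of the two sides at ωB97M-V/def2-TZVP//B3LYP-D3(BJ)/def2-SVP in the gas phase.

What goes into the climb? The 28.0 kcal/mol of electronic energy to distort partner A, the 7.6 kcal/mol of electronic energy to distort partner B and the electronic interaction energy of -27.5 kcal/mol between them add up to the barrier of 8.1 kcal/mol in electronic energy above the separated molecules at B3LYP-D3(BJ)/def2-SVP in the gas phase.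

Does a surrounding continuum move it? Going from the gas phase to the SMD (solvation model based on density) continuum model of acetonitrile at B3LYP-D3(BJ)/def2-SVP, in electronic energy, moves the barrier, counted from the separated molecules, by 0.8 kcal/mol, which counts as about the same. With the other model, going from the gas phase to a conductor-like polarizable continuum model of acetonitrile at B3LYP-D3(BJ)/def2-SVP, in electronic energy, raises the barrier, counted from the separated molecules, by 2.8 kcal/mol.

How high is the barrier across the methods? The barrier in electronic energy above the separated molecules in the gas phase, always with the saddle point and the minima on both sides as optimised at B3LYP-D3(BJ)/def2-SVP, comes to 8.1 kcal/mol at B3LYP-D3(BJ)/def2-SVP, 14.4 kcal/mol at M06-2X/6-311+G(d,p), 14.9 kcal/mol at ωB97X-D/6-311+G(d,p), 19.6 kcal/mol at ωB97X-D/def2-TZVP and 16.9 kcal/mol at ωB97M-V/def2-TZVP. The blind forecast of 15.0 kcal/mol for the barrier in electronic energy above the separated molecules at ωB97M-V/def2-TZVP//B3LYP-D3(BJ)/def2-SVP in the gas phase was 1.9 kcal/mol too low, which counts as a hit.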